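Let us start at the reactant end of the path, with the molecule on the left of this reaction: `C[SiH2:1][CH2:5]/[CH:6]=[CH:4]/c1ccccc1>>C[SiH2:1][C@@H:4](c1ccccc1)[CH:6]=[CH2:5]`. The step drawn here, read from left to right, is a 1,3-silyl shift of an allylsilane. Take the left side atom by atom, and you will find a methyl group and two hydrogens on Si1, and Si1 bonded to the methylene carbon C5. C5 is bonded to C6, C6 is joined to C4 by a double bond, and C4 carries the phenyl ring and one hydrogen. Now read the right side. Si1 stands on C4, which also carries the phenyl ring, and C6 is joined to the terminal carbon C5 by a double bond. So what has to happen? The Si1-C4 bond forms and the Si1-C5 bond breaks. C5-C6 rises to a double bond and C6-C4 drops to a single bond. You can read all of that from the drawing, but the drawing gives you no energies and no distances.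

For those you turn to the calculation. Two conventions hold from here on. What follows is electronic energy at B3LYP-D3(BJ)/def2-SVP in the gas phase wherever nothing else is named, with each barrier counted from the minimum at the reactant end of the path. By bond order is meant the Wiberg bond order in the IAO basis, by charge the IAO charge.

Now put your eye on Si1 and on its distances to C4 and C5: at 25% of the stretch of the path in which the bonds change the electronic energy at B3LYP-D3(BJ)/def2-SVP in the gas phase is 35.9 kcal/mol above the minimum at the reactant end of the path, with Si1-C4 at 2.61 Å (bond order 0.06), Si1-C5 at 2.07 Å (0.61).

How high is the barrier that Si1 has to cross in passing from C5 to C4? The calculation gives a 46.9 kcal/mol barrier at B3LYP-D3(BJ)/def2-SVP in the gas phase, in electronic energy, above the minimum at the reactant end of the path. For the same move of Si1, a second level gives a 46.2 kcal/mol barrier at ωB97M-V/def2-TZVP//B3LYP-D3(BJ)/def2-SVP in the gas phase, in electronic energy, above the minimum at the reactant end of the path.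

Where on the path does the transition state for this move of Si1 lie? The transition state comes at 54% of the stretch of the path in which the bonds change. How far have the bonds at Si1 changed at that point? The two forming and breaking bonds have made 53% of their change in bond order at the transition state, on average: by that measure (under 40% early, over 60% late) it is central; where it lies on the way, in per cent of the stretch, is another measure. Which of the two bonds, Si1-C4 or Si1-C5, has come further there? At the transition state, Si1-C4 is less advanced than Si1-C5.

Now the whole path: do Si1-C4 and Si1-C5 change together or one after the other? Along the path Si1-C4 lags behind Si1-C5. In numbers, Si1-C5 has made half of its change by 36% of the stretch of the path in which the bonds change, and Si1-C4 has made half of its change by 68% of that stretch. The path has a single stage.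

Turn back to Si1 once more, and read its distances to C4 and C5 on the other side of the transition state: at 99% of the stretch of the path in which the bonds change the electronic energy at B3LYP-D3(BJ)/def2-SVP in the gas phase is 25.5 kcal/mol above the minimum at the reactant end of the path, with Si1-C4 at 1.99 Å (bond order 0.75), Si1-C5 at 2.88 Å (0.04). The path goes on beyond the point at 99% of that stretch: the energy there is still 19.9 kcal/mol above the minimum at the product end of the path. The step as drawn has a reaction energy of 5.6 kcal/mol at B3LYP-D3(BJ)/def2-SVP in the gas phase, in electronic energy, between the minima at the two ends of the path.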